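The carbons of the reacting ring carry their atom labels in the reaction as drawn: `Fc1c(F)c(F)c([C:3]2=[CH:1][CH2:9][CH:2]=[CH:8][CH2:11]2)c(F)c1F>>Fc1c(F)c(F)c(-[c:3]2[cH:1][cH:9][cH:2][cH:8][cH:11]2)c(F)c1F.[H][H]`. As drawn, from left to right, this step is a loss of dihydrogen from a cyclohexa-1,4-diene to an arene. One bond has to be made, H9-H11, and two have to be broken, H9-C9 and C11-H11. The reactant is a six-membered carbon ring, with C3, C1, C9, C2, C8 and C11 in that order around it and double bonds drawn at C1-C3 and C8-C2. C9 and C11 are the two methylene carbons of the ring, and they stand opposite each other across it. C9 bears H9 and one further hydrogen. C11 bears H11 and one further hydrogen. The two departing hydrogens therefore come from different carbons, and each of these carbons keeps one hydrogen. C1, C2 and C8 each bear one hydrogen. C3 bears the one substituent on the ring, a pentafluorophenyl group. C11 is bonded directly to C3, while C1 stands between C9 and C3. The ring bonds C9-C1, C9-C2, C3-C11 and C11-C8 are single as drawn in the reactant, and each gains double-bond character. C1-C3 and C8-C2 give up double-bond character. The carbon-fluorine bonds and the bond from C3 to the fluorinated ring stay as drawn. New in the products are a benzene ring carrying the pentafluorophenyl group at C3, and a separate dihydrogen molecule made of H9 and H11. Geometries from B3LYP-D3(BJ)/def2-SVP; on them electronic energies in the gas phase, barriers from the reactant at its lowest located minimum. The barrier of this step: 50.2 kcal/mol at M06-2X/def2-TZVP; 49.7 kcal/mol at ωB97M-V/def2-TZVP; the move, -0.5 kcal/mol. Eight of ten of the 73 steps of its class computed alike show a move between -0.9 kcal/mol and -0.4 kcal/mol, with a median of -0.7 kcal/mol: this step lies inside that span. For a next step of this class computed alike: add the class's median to the barrier at M06-2X/def2-TZVP and allow for 0.3 kcal/mol: so near the sum came to the barrier at ωB97M-V/def2-TZVP in eight of ten or more of these steps. Tried on this step: 49.5 kcal/mol expected, 49.7 kcal/mol found at ωB97M-V/def2-TZVP: off by 0.2 kcal/mol, inside the allowance.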